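What happens to the atoms in `O=C(C(F)(F)F)[C:7]1=[C:9](Cl)[C@@H:6]2CC[C@H:4]1[C:8]2=[O:5]>>[O+:5]#[C-:8].O=C(C(F)(F)F)[C:7]1=[CH:4]CC[CH:6]=[C:9]1Cl`, and how high is the barrier?

Start with the groups on and next to the reacting atoms. The structure on the left, `[O:5]=[C:8]1[C@H:6]2CC[C@@H:4]1[C:7](C(=O)C(F)(F)F)=[C:9]2Cl`, is a bicyclic ketone. Its carbonyl carbon C8, double-bonded to O5, is a one-atom bridge between the two bridgehead carbons C4 and C6, and each bridgehead carries one hydrogen. Two further bridges join C4 and C6. One is a pair of methylene groups. The other is the two-carbon unit of C7 and C9, joined by a double bond. C7 stands next to C4 and carries the trifluoroacetyl group; C9 stands next to C6 and carries the chlorine.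

Now go through the right-hand side atom by atom. C8 and O5 appear on their own as carbon monoxide, `[C-:8]#[O+:5]`, drawn with a negative formal charge on C8 and a positive one on O5. So C8 has to give up both of its bonds to the bridgeheads: C6-C8 breaks and C4-C8 breaks. No new bond forms. What remains is `O=C([C:7]1=[CH:4]CC[CH:6]=[C:9]1Cl)C(F)(F)F`, a six-membered ring, and that ring is already present in the reactant, made up of C4, C7, C9, C6 and the two methylene carbons. Its bonds are redistributed in the same step: C6-C9 rises to a double bond, C7-C4 rises to a double bond, and C9-C7 drops to a single bond. C8-O5, double in the ketone, is drawn triple in the product. The chlorine stays on C9 and the trifluoroacetyl group stays on C7.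

That leaves the question of height.

Each number in a solvent rests on single points at the gas-phase geometries, in electronic energy at B3LYP-D3(BJ)/def2-SVP, and is set against the gas phase; the barrier is counted from the minimum at the reactant end of the path; up to 0.5 kcal/mol counts as about the same. The calculation finds a barrier of 35.5 kcal/mol in the gas phase for the extrusion of C8 and O5 from the bicyclic ketone. Acetonitrile raises the barrier by 0.5 kcal/mol in the conductor-like model and raises it by 1.5 kcal/mol in SMD: the first counts as about the same as in the gas phase. Toluene raises the barrier by 0.3 kcal/mol in the conductor-like model and raises it by 1.4 kcal/mol in SMD: the first counts as about the same as in the gas phase. Between the two solvents in the conductor-like model the barrier differs by 0.2 kcal/mol, which counts as about the same. By charge is meant the IAO charge. The labelled atoms as drawn are the bridgeheads C4 and C6, the ring carbons C7 and C9, the carbonyl carbon C8 and its oxygen O5, and at them C6-C8 and C4-C8 break, C6-C9 and C7-C4 rise to double bonds, C9-C7 drops to a single bond, and C8-O5 goes from double to triple as drawn. Signs aside, the labelled atoms bear 0.48 e less charge at the transition state than at the reactant end of the path. Take 100 steps computed alike whose labelled atoms bear over 0.10 e less charge, signs aside, at the transition state: acetonitrile in the conductor-like model lowers the barrier in 31 of them, leaves it about the same in 36 and raises it in 33; this step is among the 36 with about the same barrier; in SMD acetonitrile raises this step's barrier.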